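Start with the drawing, as any synthetic chemist would: `C/[CH:8]=[CH:1]/[CH:4]=[CH2:5].O=C[C:7](F)=[CH2:6]>>C[C@H:8]1[CH:1]=[CH:4][CH2:5][CH2:6][C@@:7]1(F)C=O`. The chain carbon C8 carries a methyl group, and the other chain end, C5, is a bare methylene end. On the second partner, C7 carries a fluorine and a formyl group, and its neighbour C6 is a bare methylene end.

As drawn, from left to right, this step is a Diels-Alder reaction. Two bonds form, C5-C6 and C8-C7, and the product is a six-membered ring. C1-C8, C5-C4 and C6-C7 each drop to a single bond, and C4-C1 rises to a double bond. C7 ends up with no hydrogen, right beside C8 and its methyl group. The transition state in question is the endo, s-cis one.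

The forecaster reasoned that the formyl group should speed the step up against a plain alkene. The methyl group on C8 should ease the climb, and the quaternary centre forming at C7 should add to it. The forecaster judged the whole to be a moderately activated case. The forecaster reasoned that turning two pi bonds into two sigma bonds should release plenty of energy. It thought the new quaternary carbon would give some of that back against a plain unsubstituted cycloaddition.

Now for real numbers. The level is ωB97M-V/def2-TZVP//B3LYP-D3(BJ)/def2-SVP in the gas phase, the energies are given in electronic energy and a barrier is counted from the separated molecules, unless something else is named. On that footing the calculation gives a barrier that comes to 16.5 kcal/mol in electronic energy above the separated molecules at ωB97M-V/def2-TZVP//B3LYP-D3(BJ)/def2-SVP in the gas phase. The blind forecast of 18.0 kcal/mol for the barrier in electronic energy above the separated molecules at ωB97M-V/def2-TZVP//B3LYP-D3(BJ)/def2-SVP in the gas phase proved 1.5 kcal/mol too high, which counts as a hit.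

One saddle point can carry several honest numbers. With zero-point energy in the count, it has a barrier that comes to 18.5 kcal/mol in electronic energy with zero-point energy above the separated molecules at ωB97M-V/def2-TZVP//B3LYP-D3(BJ)/def2-SVP in the gas phase. Enthalpy comes next, with a barrier that comes to 17.6 kcal/mol in enthalpy above the separated molecules at ωB97M-V/def2-TZVP//B3LYP-D3(BJ)/def2-SVP in the gas phase. Free energy brings a barrier that comes to 31.6 kcal/mol in free energy (harmonic, 1 atm) above the separated molecules at ωB97M-V/def2-TZVP//B3LYP-D3(BJ)/def2-SVP in the gas phase.

The treatment of low modes after Grimme places each vibration's entropy between that of a harmonic oscillator and that of a free rotor, closer to the rotor the softer the vibration, while zero-point energy and enthalpy stay harmonic. Handled that way, the saddle point has a barrier that comes to 32.1 kcal/mol in free energy (low modes after Grimme, 1 atm) above the separated molecules at ωB97M-V/def2-TZVP//B3LYP-D3(BJ)/def2-SVP in the gas phase.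

A change of standard state brings a barrier that comes to 29.7 kcal/mol in free energy (harmonic, 1 M) above the separated molecules at ωB97M-V/def2-TZVP//B3LYP-D3(BJ)/def2-SVP in the gas phase. Its counterpart with the Grimme treatment is a barrier that comes to 30.2 kcal/mol in free energy (low modes after Grimme, 1 M) above the separated molecules at ωB97M-V/def2-TZVP//B3LYP-D3(BJ)/def2-SVP in the gas phase.

All of these count from the two molecules standing apart. The partners can also sit together as a complex at the reactant end of the path. Counting from that complex yields a barrier that comes to 18.2 kcal/mol in electronic energy above the complex of the two partners at ωB97M-V/def2-TZVP//B3LYP-D3(BJ)/def2-SVP in the gas phase. Enthalpy from the same start shows a barrier that comes to 17.9 kcal/mol in enthalpy above the complex of the two partners at ωB97M-V/def2-TZVP//B3LYP-D3(BJ)/def2-SVP in the gas phase. Free energy from there shows a barrier that comes to 22.1 kcal/mol in free energy (harmonic, 1 M) above the complex of the two partners at ωB97M-V/def2-TZVP//B3LYP-D3(BJ)/def2-SVP in the gas phase.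

Where does the step lead? The path ends with a reaction energy of -40.9 kcal/mol in electronic energy between the minima at the two ends of the path at ωB97M-V/def2-TZVP//B3LYP-D3(BJ)/def2-SVP in the gas phase. The same path also has a reaction energy of -35.8 kcal/mol in electronic energy between the minima at the two ends of the path at B3LYP-D3(BJ)/def2-SVP in the gas phase. The two sides show a reaction energy of -46.2 kcal/mol in electronic energy between the separate, relaxed molecules of the two sides at ωB97M-V/def2-TZVP//B3LYP-D3(BJ)/def2-SVP in the gas phase. The blind forecast of -37.0 kcal/mol for the reaction energy in electronic energy between the separate, relaxed molecules of the two sides at ωB97M-V/def2-TZVP//B3LYP-D3(BJ)/def2-SVP in the gas phase proved 9.2 kcal/mol too high.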